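`COc1cc2c(-c3nc(N)[c:7](C#N)[c:4](-[c:1]4[cH:2]cc(F)c[c:3]4[F:8])[cH:6]3)c[nH]c2c(OC)c1OC`
`CCc1ccc(-c2nc3n(-c4ccccc4)nc([CH3:16])[c:13]3[c:11](-[c:10]3[c:9](F)ccc[cH:15]3)[c:12]2C#N)cc1`
`O=C(O)[C@H]1CNC[C@@H](CN/N=[CH:20]/[c:17]2ccc[cH:23][c:22]2-[c:21]2[c:18](F)c(F)cc[cH:24]2)C1`

A pyridine ring sits at the centre of the first molecule. It is bonded to an indole whose benzene half carries three methoxy groups, and through C1-C4 to a benzene ring with two fluorines; an amino group sits on the pyridine as well. Compound P: `COc1cc2c(-c3nc(N)[c:7](C#N)[c:4](-[c:1]4[cH:2]cc(F)c[c:3]4[F:8])[cH:6]3)c[nH]c2c(OC)c1OC` Next to the axis of compound P, C3 bears a fluorine, C2 bears a hydrogen, C7 bears a cyano group and C6 bears a hydrogen. The moving part is the single bond C1-C4, and the fluorinated ring swings about it against the pyridine. Both energies and geometries stem from a neural network potential, OrbMol v2.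

Next up is a pyridine fused to a pyrazole. The pyrazole carries a phenyl ring on nitrogen and a methyl group, which holds H16, on the carbon bonded to C13. The pyridine carries an ethylphenyl ring and, through C11-C10, a benzene ring with one fluorine. Compound Q: `CCc1ccc(-c2nc3n(-c4ccccc4)nc([CH3:16])[c:13]3[c:11](-[c:10]3[c:9](F)ccc[cH:15]3)[c:12]2C#N)cc1` Next to the axis of compound Q, C13 belongs to a fused ring, C12 bears a cyano group, C9 bears a fluorine and C15 bears a hydrogen. Here the single bond C11-C10 turns, and H15 is the hydrogen on C15.

The third molecule opens with a piperidine ring carrying a carboxylic acid. Another ring carbon holds a methylene that leads through two nitrogens to the carbon bearing H20, and that carbon is bonded to C17. C17 and C22 are neighbours in a benzene ring, and C22-C21 joins it to a second benzene ring with two fluorines. Compound R: `O=C(O)[C@H]1CNC[C@@H](CN/N=[CH:20]/[c:17]2ccc[cH:23][c:22]2-[c:21]2[c:18](F)c(F)cc[cH:24]2)C1` Of the four atoms beside the axis of compound R, C23 bears a hydrogen, C17 bears an alkene or imine carbon, C24 bears a hydrogen and C18 bears a fluorine. H24 is the hydrogen on C24, and the single bond C22-C21 is the one that turns.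

Each shows a biaryl-type turn through the plane. How do the three barriers rank? These molecules differ in more than the groups beside the axis.

I take the geometry first, one molecule at a time: who meets whom, then the twist, then the contact. At the top of the barrier C3 of compound P faces C6 and C2 faces C7. In the starting form the angle between the two ring planes of compound P is about 50°, at the top of the barrier 1°, in the final form about 50°. F8 is the fluorine on C3 and H6 the hydrogen on C6. At the top of the barrier, where C3 of compound P meets C6, F8···H6 is down to 1.97 Å. At the top of the barrier C13 of compound Q faces C15 and C12 faces C9. The twist about C11-C10 of compound Q reads 5° at the top of the barrier, against about 65° in the starting form and about 70° in the final form. Where C13 of compound Q passes C15, H16···H15 closes to 2.00 Å at the top of the barrier. Going through the plane brings C17 of compound R past C24 and C23 past C18. The twist about C22-C21 of compound R reads 5° at the top of the barrier, against about 60° in the starting form and about 60° in the final form. Where C17 of compound R passes C24, H20···H24 closes to 2.00 Å at the top of the barrier. The potential approximates ωB97M-V with def2-TZVPD.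

Now the energies. Gas-phase electronic energy is meant, measured from the starting minimum. The computation returns a barrier of 6.8 kcal/mol for compound P. A single starting conformer stands behind each barrier. The other two give a climb of 13.1 kcal/mol to the saddle point for compound R and a saddle point 24.0 kcal/mol above the start for compound Q. One way over the top was computed per molecule, and more may exist. The end of compound P lies at 0.2 kcal/mol against the start, which counts as level. The end minus the start of compound Q is 0.2 kcal/mol, too little to call one the lower. The end of compound R lies at 0.7 kcal/mol against the start, which counts as level. The barriers rise in the order compound P, compound R, compound Q.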